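`C[C:8]1(N)[CH2:9]C[CH:3]1[OH:2]>>C[C:8](N)([OH:2])[CH:3]1C[CH2:9]1`: make C3-C9 and C8-O2, break C8-C9 and C3-O2. In this step a carbon-carbon bond forms, a carbon-oxygen bond forms, a carbon-carbon bond breaks and a carbon-oxygen bond breaks; the steps of its class, steps that start from one molecule, taken from two public data sets and computed anew, all share this pattern of bonds between the same elements. Of a structure only the changing bonds, and which of them have an atom in common, decide on membership; 10 non-hydrogen atoms is the largest member's size.

Note to self on the reactant: it's a cyclobutanol with an amino group next to the alcohol carbon, and the ring runs C8, C9, an unlabelled methylene, C3, back to C8. C3 is the alcohol carbon: it carries O2 of the hydroxyl group and one hydrogen. C8, its ring neighbour, carries a methyl group and an amino group and has no hydrogen. C9 is a plain ring methylene with two hydrogens and no heteroatom on it. Of the two bonds that break, C8-C9 belongs to the ring and C3-O2 is the bond to the hydroxyl group. O2 and C9 trade places between C3 and C8: each ends up on the carbon the other started from. The product is a cyclopropane: C3-C9 closes a three-membered ring of C3, C9 and the unlabelled methylene, with C3 bearing one hydrogen and C8 as its substituent outside the ring. C8 is now an open-chain carbon bearing the methyl, amino and hydroxyl groups.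

Geometries from B3LYP-D3(BJ)/def2-SVP; on them electronic energies in the gas phase, barriers from the minimum at the reactant end of the path. Between B3LYP/def2-SVP and B3LYP-D3(BJ)/def2-SVP this step's barrier moves by +0.3 kcal/mol: from 81.0 kcal/mol to 81.3 kcal/mol. In its class, 95 steps computed alike, the same change comes to -0.6 kcal/mol in the median and to between -1.2 kcal/mol and 0.0 kcal/mol in eight of ten: this step lies over the upper end of that span. For a next step of this class computed alike, add the class's median to its barrier at B3LYP/def2-SVP and allow 0.6 kcal/mol either way for the barrier at B3LYP-D3(BJ)/def2-SVP: it held in eight of ten or more of these steps. With nothing added this step's barriers at B3LYP/def2-SVP and at B3LYP-D3(BJ)/def2-SVP lie 0.3 kcal/mol apart; with the median added the sum reads 80.4 kcal/mol and misses by 0.9 kcal/mol: outside the allowance; on this step the median added makes the miss larger, not smaller. This step is itself among the 95 steps counted.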